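Take the methoxy member as drawn, `CO[C:7]([C:9](C)=[CH2:4])=[CH2:2].[CH2:3]=[O:1]>>CO[C:7]1=[C:9](C)[CH2:4][CH2:3][O:1][CH2:2]1`: C7 carries the methoxy group, C9 next to it carries a methyl group, and the two methylene ends C2 and C4 carry hydrogens alone. Formaldehyde, `[CH2:3]=[O:1]`, brings C3 and O1. What must change can be read from the same drawing. C4-C3 forms and C2-O1 forms, C3-O1 drops to a single bond, C4-C9 and C7-C2 drop to single bonds, and C9-C7 rises to a double bond. The product `COC1=C(C)CCOC1` holds a six-membered ring with one oxygen in it.

All five members share these changes and the methyl group on C9. What differs is the group on C7. In `[CH2:4]=[C:9](C)[C:7](=[CH2:2])OC` an oxygen is attached there. In the chloro member `[CH2:4]=[C:9](C)[C:7](=[CH2:2])Cl` and the fluoro member `[CH2:4]=[C:9](C)[C:7](=[CH2:2])F` a halogen is attached. In the ethyl member `[CH2:4]=[C:9](C)[C:7](=[CH2:2])CC` and the methoxycarbonyl member `[CH2:4]=[C:9](C)[C:7](=[CH2:2])C(=O)OC` a carbon is attached, and the carbon of the methoxycarbonyl group bears two oxygens. C7 takes part in neither new bond, yet it is joined directly to C2. Can a group in that place move the barrier at all, and in what order?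

A forecaster who saw the structures alone had an answer ready. The forecaster reasoned that C3 of formaldehyde would act as the electrophile. It reasoned that the barrier would fall as the diene gained electron density and would rise as the group on C7 took it away. The forecaster expected that the methoxy member would have the lowest barrier because its group would be the strongest pi donor of the set. The forecaster expected that the ethyl member would come next as a mild donor. The halogens should come after it, with their inductive pull outweighing what their lone pairs give back. The forecaster argued that chlorine would cost less than fluorine on the mistaken premise that its lone pairs would overlap better with the diene, when in fact fluorine's overlap better. The forecaster expected that the methoxycarbonyl member would have the highest barrier because its group would draw electron density out of the diene.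

That is a claim to test, and it needs energies. What follows is electronic energy at ωB97M-V/def2-TZVP on geometries from B3LYP-D3(BJ)/def2-SVP in the gas phase wherever nothing else is named, with each barrier counted from the separated molecules. How wide is the spread? The calculation finds a range of 7.7 kcal/mol between the lowest and the highest value of the barrier in electronic energy above the separated molecules at ωB97M-V/def2-TZVP//B3LYP-D3(BJ)/def2-SVP in the gas phase in the series. The blind forecast that the barriers would rise in the order the methoxy member, the ethyl member, the chloro member, the fluoro member and the methoxycarbonyl member does not hold: in rising order of the barrier in electronic energy above the separated molecules at ωB97M-V/def2-TZVP//B3LYP-D3(BJ)/def2-SVP in the gas phase: the methoxycarbonyl member, 17.8 kcal/mol; the chloro member, 22.3 kcal/mol, and the ethyl member, 22.3 kcal/mol, about the same; the fluoro member, 24.6 kcal/mol, and the methoxy member, 25.5 kcal/mol, about the same.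

What else changes from member to member? The reaction energy is the obvious thing to check. In the calculation, in rising order of the reaction energy in electronic energy between the separate, relaxed molecules of the two sides at ωB97M-V/def2-TZVP//B3LYP-D3(BJ)/def2-SVP in the gas phase: the methoxycarbonyl member, -36.1 kcal/mol; the chloro member, -34.0 kcal/mol; the ethyl member, -32.5 kcal/mol; the fluoro member, -31.0 kcal/mol; the methoxy member, -27.4 kcal/mol. Does the reaction energy go along with the barrier here? Among the five members, in every pair that differs in both, the lower barrier in electronic energy above the separated molecules at ωB97M-V/def2-TZVP//B3LYP-D3(BJ)/def2-SVP in the gas phase goes with the lower reaction energy between the separate, relaxed molecules of the two sides.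

The next quantity to ask about is the distance C4-C3 at the saddle point. For the optimised structures, in rising order of the length of C4-C3 at the transition state: the methoxy member, 1.92 Å; the fluoro member, 1.96 Å; the chloro member, 2.01 Å, and the ethyl member, 2.01 Å, about the same; the methoxycarbonyl member, 2.08 Å. Does this distance go along with the barrier? Among the five members, in every pair that differs in both, the lower barrier in electronic energy above the separated molecules at ωB97M-V/def2-TZVP//B3LYP-D3(BJ)/def2-SVP in the gas phase goes with the longer C4-C3 distance at the transition state.

The other new bond is C2-O1. The computed saddle points have C2-O1 at 2.15 Å at the transition state of the methoxy member, C2-O1 at 2.08 Å at the transition state of the chloro member and C2-O1 at 2.12 Å at the transition state of the fluoro member. The remaining two have C2-O1 at 2.10 Å at the transition state of the ethyl member and C2-O1 at 2.05 Å at the transition state of the methoxycarbonyl member. Does the C2-O1 distance go along with the barrier? Among the five members, in every pair that differs in both, the lower barrier in electronic energy above the separated molecules at ωB97M-V/def2-TZVP//B3LYP-D3(BJ)/def2-SVP in the gas phase goes with the shorter C2-O1 distance at the transition state; in two further pairs the barrier differs though that distance does not.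

Distances alone leave open how far the bonding itself has come, and that needs bond orders. The bond orders are of Wiberg's kind, in the IAO basis, at B3LYP-D3(BJ)/def2-SVP. The two forming bonds have made 38% of their change in bond order on average at the transition state of the methoxycarbonyl member, and the transition state of the methoxycarbonyl member is early. Against that stands the methoxy member: the two forming bonds have made 42% of their change in bond order on average at the transition state of the methoxy member, and the transition state of the methoxy member is central.

How evenly do the two new bonds change? The calculation assigns a synchronicity of 0.72 at the transition state of the methoxy member, a synchronicity of 0.76 at the transition state of the fluoro member and a synchronicity of 0.80 at the transition state of the ethyl member. The other two members have a synchronicity of 0.81 at the transition state of the chloro member and a synchronicity of 0.87 at the transition state of the methoxycarbonyl member.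

Which of the two new bonds has come further? At the transition state of the methoxy member, C4-C3 is further along than C2-O1. Likewise, at the transition state of the fluoro member, C4-C3 is further along than C2-O1, and at the transition state of the ethyl member, C4-C3 is further along than C2-O1.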